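`CC/[N:3]=[C:6](\C)[O:8][C:5](=O)C1CC1`

A: N3 carries an ethyl group and a double bond to C6. C6 also bears a methyl group and O8, and O8 links to C5, a carbonyl carbon with a cyclopropane ring: `CC/[N:3]=[C:6](\C)[O:8][C:5](=O)C1CC1>>CC[N:3]([C:6](C)=[O:8])[C:5](=O)C1CC1`. The step drawn here, read from left to right, is a Mumm rearrangement.

B: Which bonds change?

A: N3-C5 forms and O8-C5 breaks. C6-N3 drops to a single bond and C6-O8 rises to a double bond.

B: What would one expect from these structures?

A: The forecaster pictured N3 swinging onto C5 in a cyclic transition state. It reasoned that the nitrogen lone pair must approach the carbonyl at an awkward angle. It thought the cyclopropyl ring would make C5 slightly less electrophilic. It expected a barrier well above that of a simple addition to a carbonyl.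

B: And the energy of the product?

A: The forecaster argued that the product would share the nitrogen lone pair between two carbonyl groups. It concluded that the step should be clearly exothermic.

B: So how high is the saddle point?

A: Here the level is ωB97M-V/def2-TZVP//B3LYP-D3(BJ)/def2-SVP in the gas phase, energies are told in electronic energy and a barrier is measured from the reactant at its lowest located minimum, save where something else is named. The calculation finds a barrier that comes to 20.6 kcal/mol above the reactant at its lowest located minimum, in electronic energy at ωB97M-V/def2-TZVP//B3LYP-D3(BJ)/def2-SVP in the gas phase. As for that height, the blind forecast of 28.0 kcal/mol for the barrier in electronic energy above the reactant at its lowest located minimum at ωB97M-V/def2-TZVP//B3LYP-D3(BJ)/def2-SVP in the gas phase proved 7.4 kcal/mol too high.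

B: What is zero-point energy, and what does it do here?

A: Zero-point energy is the vibrational energy that a molecule keeps even at absolute zero. Including it leaves a barrier that comes to 19.4 kcal/mol above the reactant at its lowest located minimum, in electronic energy with zero-point energy at ωB97M-V/def2-TZVP//B3LYP-D3(BJ)/def2-SVP in the gas phase.

B: And the thermal terms?

A: Enthalpy brings a barrier that comes to 19.3 kcal/mol above the reactant at its lowest located minimum, in enthalpy at ωB97M-V/def2-TZVP//B3LYP-D3(BJ)/def2-SVP in the gas phase. Free energy offers a barrier that comes to 19.9 kcal/mol above the reactant at its lowest located minimum, in free energy (harmonic, 1 atm) at ωB97M-V/def2-TZVP//B3LYP-D3(BJ)/def2-SVP in the gas phase.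

B: How do the low modes enter?

A: Treating them after Grimme yields a barrier that comes to 19.7 kcal/mol above the reactant at its lowest located minimum, in free energy (low modes after Grimme, 1 atm) at ωB97M-V/def2-TZVP//B3LYP-D3(BJ)/def2-SVP in the gas phase.

B: And the standard state?

A: The harmonic treatment at the molar standard state has a barrier that comes to 19.9 kcal/mol above the reactant at its lowest located minimum, in free energy (harmonic, 1 M) at ωB97M-V/def2-TZVP//B3LYP-D3(BJ)/def2-SVP in the gas phase. The Grimme treatment there has a barrier that comes to 19.7 kcal/mol above the reactant at its lowest located minimum, in free energy (low modes after Grimme, 1 M) at ωB97M-V/def2-TZVP//B3LYP-D3(BJ)/def2-SVP in the gas phase.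

B: From where else could the count begin?

A: The path has a starting point of its own, with a barrier that comes to 18.1 kcal/mol above the minimum at the reactant end of the path, in electronic energy at ωB97M-V/def2-TZVP//B3LYP-D3(BJ)/def2-SVP in the gas phase.

B: Where does the step lead?

A: The path ends with a reaction energy of -17.8 kcal/mol between the minima at the two ends of the path, in electronic energy at ωB97M-V/def2-TZVP//B3LYP-D3(BJ)/def2-SVP in the gas phase. The step shows a reaction energy of -20.2 kcal/mol between the minima at the two ends of the path, in electronic energy at B3LYP-D3(BJ)/def2-SVP in the gas phase. The reaction has a reaction energy of -16.5 kcal/mol between the reactant and the product, each at its lowest located minimum, in electronic energy at ωB97M-V/def2-TZVP//B3LYP-D3(BJ)/def2-SVP in the gas phase. The blind forecast of -14.0 kcal/mol for the reaction energy in electronic energy between the reactant and the product, each at its lowest located minimum at ωB97M-V/def2-TZVP//B3LYP-D3(BJ)/def2-SVP in the gas phase proved 2.5 kcal/mol too high.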